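Which groups sit at the reacting atoms of `CC[N+:5](=[CH2:6])[O-:1].C[N:9]=[CH2:7]>>CC[N:5]1[CH2:6][CH2:7][N:9](C)[O:1]1`? In the nitrone `[CH2:6]=[N+:5]([O-:1])CC`, N5 bears an ethyl group and the formal positive charge, with a double bond to the methylene carbon C6 and a single bond to O1, which bears the formal negative charge. In the imine `[CH2:7]=[N:9]C`, a methyl group sits on N9, and a double bond joins N9 to the methylene carbon C7.

The step drawn here, read from left to right, is a 1,3-dipolar cycloaddition of a nitrone to an imine. This way round is one of two ways in which these two partners could add; calculation alone does not settle which way such partners take in an experiment.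

Which bonds change between these atoms? C6-C7 forms between the two methylene carbons, and O1-N9 forms between the nitrone oxygen and the imine nitrogen. C6-N5 drops to a single bond, and C7-N9 drops to a single bond.

What is new in the product `CC[N:5]1[CH2:6][CH2:7][N:9](C)[O:1]1`? It is a five-membered ring with no formal charges, in which N9 now bears O1 and C6 now bears C7.

Gas phase, electronic energies, barriers from the separated molecules; the geometries come from B3LYP-D3(BJ)/def2-SVP. This step's numbers are for its endo transition state, which lies above the exo one. 26.3 kcal/mol at M06-2X/def2-TZVP, 25.1 kcal/mol at ωB97M-V/def2-TZVP: this step's barrier moves by -1.2 kcal/mol between the two. The median move among 65 steps of its class computed alike is -0.7 kcal/mol; the middle eight tenths reach from -1.1 kcal/mol to -0.3 kcal/mol: this step lies under the lower end of that span. For a next step of this class computed alike: add the class's median to the barrier at M06-2X/def2-TZVP and allow for 0.4 kcal/mol: in eight of ten or more of these steps the sum lay that near the barrier at ωB97M-V/def2-TZVP. If nothing is added, this step's barrier at M06-2X/def2-TZVP is 1.2 kcal/mol off the one at ωB97M-V/def2-TZVP; once the median is added the distance is 0.5 kcal/mol (the sum: 25.6 kcal/mol): outside the allowance. None of the 65 steps counted is this step.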